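A: Start with the groups in `CO[C:2]([O:9][CH2:4][C:7](Oc1ccccc1)=[CH2:3])=[CH2:5]>>CO[C:2](=[O:9])[CH2:5][CH2:3][C:7](Oc1ccccc1)=[CH2:4]`. C2 carries a methoxy group and is joined to O9 and to the methylene end C5. C7 carries a phenoxy group and stands between C4 and the methylene end C3.

B: And which bonds have to change?

A: The new bond C5-C3 forms and O9-C4 breaks. C2-O9 rises to a double bond, and so does C4-C7. C5-C2 drops to a single bond, and so does C7-C3.

B: Give it a name.

A: The step drawn here, read from left to right, is a Claisen-type [3,3]-sigmatropic rearrangement of an allyl vinyl or allyl aryl ether, sulfide or amine.

B: What shape does the saddle point take?

A: It is a boat, with the reacting atoms in a ring of six atoms.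

B: So what would one expect from the structures alone?

A: The forecaster reasoned that the methoxy group on C2 would push electron density into the C2-C5 double bond, and that this would lower the barrier. The forecaster expected the boat to sit above a chair path because of eclipsing and a flagpole interaction. On the energy of the whole step, the forecaster reasoned that a carbon-oxygen single bond and a carbon-carbon pi bond would be traded for a carbon-carbon sigma bond and the carbonyl pi bond of an ester. Such a trade should be strongly downhill.

B: How high does the climb come out?

A: Energies are given in electronic energy at ωB97M-V/def2-TZVP//B3LYP-D3(BJ)/def2-SVP in the gas phase and a barrier is counted from the reactant at its lowest located minimum, unless something else is named. The calculation arrives at a barrier that comes to 29.0 kcal/mol above the reactant at its lowest located minimum, in electronic energy at ωB97M-V/def2-TZVP//B3LYP-D3(BJ)/def2-SVP in the gas phase. The blind forecast of 29.0 kcal/mol for the barrier in electronic energy above the reactant at its lowest located minimum at ωB97M-V/def2-TZVP//B3LYP-D3(BJ)/def2-SVP in the gas phase is exactly the calculated value and counts as a hit.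

B: Is that number tied to one functional?

A: One set of structures, the saddle point and the minima on both sides as optimised at B3LYP-D3(BJ)/def2-SVP, gives a barrier in electronic energy above the reactant at its lowest located minimum in the gas phase of 22.1 kcal/mol at B3LYP-D3(BJ)/def2-SVP, 30.0 kcal/mol at M06-2X/6-31G(d), 30.9 kcal/mol at M06-2X/def2-TZVP, 28.7 kcal/mol at ωB97X-D/def2-TZVP and 29.0 kcal/mol at ωB97M-V/def2-TZVP.

B: And against the level that made the geometries?

A: With B3LYP-D3(BJ)/def2-SVP as the reference, M06-2X/6-31G(d)//B3LYP-D3(BJ)/def2-SVP gives a barrier, counted from the reactant at its lowest located minimum, that is 7.9 kcal/mol higher, in electronic energy in the gas phase.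

B: The same functional with the other basis set?

A: With B3LYP-D3(BJ)/def2-SVP as the reference, M06-2X/def2-TZVP//B3LYP-D3(BJ)/def2-SVP gives a barrier, counted from the reactant at its lowest located minimum, that is 8.8 kcal/mol higher, in electronic energy in the gas phase.

B: One more shift?

A: With B3LYP-D3(BJ)/def2-SVP as the reference, ωB97X-D/def2-TZVP//B3LYP-D3(BJ)/def2-SVP gives a barrier, counted from the reactant at its lowest located minimum, that is 6.6 kcal/mol higher, in electronic energy in the gas phase.

B: What happens once a solvent surrounds the step?

A: Here are the continuum models, one solvent at a time. The barrier, counted from the reactant at its lowest located minimum, moves by 0.1 kcal/mol on the way from the gas phase into a conductor-like polarizable continuum model of acetonitrile, at B3LYP-D3(BJ)/def2-SVP, in electronic energy: the two values count as about the same. With the second model, the barrier, counted from the reactant at its lowest located minimum, moves by 0.1 kcal/mol on the way from the gas phase into the SMD (solvation model based on density) continuum model of acetonitrile, at B3LYP-D3(BJ)/def2-SVP, in electronic energy: the two values count as about the same. Turning to the other solvent, the barrier, counted from the reactant at its lowest located minimum, moves by 0.0 kcal/mol on the way from the gas phase into a conductor-like polarizable continuum model of toluene, at B3LYP-D3(BJ)/def2-SVP, in electronic energy: the two values count as about the same. Its second model completes the set: the barrier, counted from the reactant at its lowest located minimum, moves by 0.0 kcal/mol on the way from the gas phase into the SMD (solvation model based on density) continuum model of toluene, at B3LYP-D3(BJ)/def2-SVP, in electronic energy: the two values count as about the same.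

B: Where does the step lead?

A: The step delivers a reaction energy that comes to -37.9 kcal/mol between the minima at the two ends of the path, in electronic energy at ωB97M-V/def2-TZVP//B3LYP-D3(BJ)/def2-SVP in the gas phase. The two species also show a reaction energy that comes to -38.7 kcal/mol between the reactant and the product, each at its lowest located minimum, in electronic energy at ωB97M-V/def2-TZVP//B3LYP-D3(BJ)/def2-SVP in the gas phase. The path also has a reaction energy that comes to -36.9 kcal/mol between the minima at the two ends of the path, in electronic energy at B3LYP-D3(BJ)/def2-SVP in the gas phase. The blind forecast of -27.0 kcal/mol for the reaction energy in electronic energy between the reactant and the product, each at its lowest located minimum at ωB97M-V/def2-TZVP//B3LYP-D3(BJ)/def2-SVP in the gas phase lies 11.7 kcal/mol over the calculated value.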